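How high is the barrier for `Brc1ccc([CH2:4][OH:6])cc1.C1C[C:1](=[O:7])C1>>Brc1ccc([CH:4]=[O:6])cc1.C1C[CH:1]([OH:7])C1`, and what does its transition state look like?

The forecaster pictured both hydrogens in flight at once on seeing these structures. It judged this a demanding reorganization with no metal to polarize the carbonyl group.

Let us read the drawing slowly before going on. As drawn, from left to right, this step is an uncatalysed transfer of two hydrogens from an alcohol to a carbonyl group. Partner A is `[OH:6][CH2:4]c1ccc(Br)cc1`, which bears C4, H4, O6 and H6, and partner B is `[O:7]=[C:1]1CCC1`, which bears C1 and O7. Partner A has a bromine atom on its six-membered ring, para to the carbon that bears C4. The ring of partner B has four members. In the drawing, H4 and H6 leave C4 and O6 and arrive on C1 and O7. H4-C4 and O6-H6 break, and H4-C1 and H6-O7 form. C4-O6 rises to a double bond and C1-O7 drops to a single bond.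

Back to the forecast. The forecaster reasoned that the aryl ring on C4 should stabilize the positive charge developing there. It expected the bromine atom to change this only slightly. It reasoned that C1 should take a hydride comparatively easily because going from trigonal to tetrahedral should relieve its angles. It expected the whole change to release energy. It reasoned that a transfer releasing energy should have a central transition state. The forecaster concluded that the barrier should lie below what two plain unconjugated partners would give. It expected H4-C4 to be moderately stretched. It reasoned that the proton moving between the oxygens should lead the hydride, and that H6-O7 should be fairly advanced. The forecaster concluded that the transition state should be central.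

Now let us go through the calculation, one thing at a time, beginning with the height of the climb. Here the level is ωB97M-V/def2-TZVP//B3LYP-D3(BJ)/def2-SVP in the gas phase, energies are told in electronic energy and a barrier is measured from the separated molecules, save where something else is named. An initial estimate is an 18.9 kcal/mol barrier at B3LYP-D3(BJ)/def2-SVP in the gas phase, in electronic energy, above the separated molecules. The figure to judge is a 28.2 kcal/mol barrier at ωB97M-V/def2-TZVP//B3LYP-D3(BJ)/def2-SVP in the gas phase, in electronic energy, above the separated molecules. The blind forecast of 38.0 kcal/mol for the barrier in electronic energy above the separated molecules at ωB97M-V/def2-TZVP//B3LYP-D3(BJ)/def2-SVP in the gas phase proved 9.8 kcal/mol too high.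

Where does the energy go? The electronic distortion energy of partner A at B3LYP-D3(BJ)/def2-SVP in the gas phase, 46.0 kcal/mol, is larger than that of partner B, 16.6 kcal/mol. Beside these stands an electronic interaction energy of -43.8 kcal/mol between the two distorted partners at the transition state at B3LYP-D3(BJ)/def2-SVP in the gas phase.

Now the geometry, and H4-C4 comes up for inspection. The path opens with H4-C4 at 1.11 Å at the reactant end of the path. The calculation then has H4-C4 at 1.35 Å at the transition state. The forecast of 1.38 Å for H4-C4 proved 0.03 Å too long, which counts as a hit.

Next comes the forming bond on oxygen, with H6-O7 at 1.21 Å. The forecast of 1.20 Å for H6-O7 proved 0.01 Å too short, which counts as a hit. The optimised structure also has H4-C1 at 1.33 Å and O6-H6 at 1.18 Å.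

How far have the four bonds come by then? The charges are IAO charges and the bond orders are of Wiberg's kind, in the IAO basis, at B3LYP-D3(BJ)/def2-SVP. Take the two bonds that are going: the bond order of H4-C4 at the transition state, 0.45, and that of O6-H6, 0.45, are about the same. For the two that are arriving, the bond order of H4-C1 at the transition state, 0.46, and that of H6-O7, 0.42, are about the same. The four forming and breaking bonds have made 50% of their change in bond order on average at the transition state. The calculation assigns a synchronicity of 0.99 at the transition state, and H4-C1, H6-O7, H4-C4 and O6-H6 are about equally far along at the transition state. Along the path the bonds change in one stage. The blind forecast that the transition state would be central holds: the transition state is central.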